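The forecaster pictured two ketenes closing up into a lactone ring, with the carbonyl bond of one pairing with the carbon-carbon double bond of the other. The step drawn here, read from left to right, is a [2+2] cycloaddition of two ketenes to a 4-alkylidene beta-lactone (the diketene type). Partner A is `CC(C)=[C:5]=[O:6]`, which bears C5 and O6, and partner B is `O=[C:8]=[CH:9]Br`, which bears C8 and C9.

We can read the bookkeeping off the drawing. Two bonds form, C9-C5 and C8-O6, and the new ring runs through C5, O6, C8 and C9. C5-O6 drops to a single bond, and so does C9-C8. C5 keeps its double bond to the carbon bearing the two methyl groups, and C9 ends up as the ring carbon bearing the bromine.

From there the forecaster reasoned that the two ketenes would use their crossed pi systems differently. It argued that the central carbon C5 should act as the electrophile toward the terminal carbon C9. It expected O6 to swing in to C8 afterwards and close the ring. The carbon-carbon bond should therefore run ahead of the carbon-oxygen bond. The forecaster thought that the bromine on C9 would blunt that carbon as a nucleophile. It reasoned that the two methyl groups would push electron density into C5. Both effects should make the climb from the complex of the two partners harder than for an unsubstituted pair of ketenes. The forecaster concluded that the saddle point would show C9-C5 fairly advanced and C8-O6 still long. The forecaster judged that the transition state would be central. It guessed a figure for the barrier and one for each of the two lengths.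

Now we open the calculation and take the geometry. We begin with the carbon-carbon contact. The optimised transition state has C9-C5 at 1.99 Å at the transition state, and next on the path comes C9-C5 at 1.50 Å at the product end of the path. The blind forecast of 2.10 Å for C9-C5 at the transition state is 0.11 Å longer than the calculated value and counts as a hit.

Across the ring, the carbon-oxygen contact is next. In the same structure we find C8-O6 at 2.14 Å, with C8-O6 at 1.38 Å at the product end of the path still to come. The blind forecast of 2.45 Å for C8-O6 at the transition state is 0.31 Å longer than the calculated value.

For the electrons we need a common language. The charges are IAO charges and the bond orders are of Wiberg's kind, in the IAO basis, at B3LYP-D3(BJ)/def2-SVP. At the saddle point we have C9-C5 with a bond order of 0.41 at the transition state and C8-O6 with a bond order of 0.20. Beside them stand C9-C8 with a bond order of 1.33 and C5-O6 with a bond order of 1.51. How far has each new bond come? C9-C5 has covered 41% of the way to its product bond order, and C8-O6 has covered 19% of the way to its product bond order. On average the two forming bonds stand at 30% of their change in bond order. The blind forecast that the transition state would be central does not hold: the transition state is early.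

Next come the frontier orbitals of the two separate molecules. Partner A brings the HOMO of partner A at -5.9 eV at B3LYP-D3(BJ)/def2-SVP, and partner B brings the LUMO of partner B at -2.3 eV at B3LYP-D3(BJ)/def2-SVP. The gap from the HOMO of partner A to the LUMO of partner B at B3LYP-D3(BJ)/def2-SVP, 3.6 eV, is smaller than the gap from the HOMO of partner B to the LUMO of partner A at B3LYP-D3(BJ)/def2-SVP, 5.7 eV. Now the charge carried by each partner at the saddle point. Partner A has taken up 0.20 e of charge at the transition state, and partner B has given up 0.20 e of charge at the transition state.

Now the energies, and a convention for the board. What follows is enthalpy at ωB97M-V/def2-TZVP on geometries from B3LYP-D3(BJ)/def2-SVP in the gas phase wherever nothing else is named, with each barrier counted from the complex of the two partners. We bend each partner into its saddle-point shape and ask the cost. The electronic distortion energy of partner B at B3LYP-D3(BJ)/def2-SVP in the gas phase, 11.7 kcal/mol, is smaller than that of partner A, 16.2 kcal/mol. Then we let the two bent partners feel each other. The 16.2 kcal/mol of electronic energy to distort partner A, the 11.7 kcal/mol of electronic energy to distort partner B and the electronic interaction energy of -10.0 kcal/mol between them add up to the barrier of 17.9 kcal/mol in electronic energy above the separated molecules at B3LYP-D3(BJ)/def2-SVP in the gas phase. Across the whole step we arrive at a reaction energy in enthalpy between the minima at the two ends of the path at ωB97M-V/def2-TZVP//B3LYP-D3(BJ)/def2-SVP in the gas phase that comes to -30.8 kcal/mol.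

One height remains on the board, the climb from the complex to the saddle point. The calculation gives a barrier in enthalpy above the complex of the two partners at ωB97M-V/def2-TZVP//B3LYP-D3(BJ)/def2-SVP in the gas phase that comes to 23.4 kcal/mol. The blind forecast of 25.0 kcal/mol for the barrier in enthalpy above the complex of the two partners at ωB97M-V/def2-TZVP//B3LYP-D3(BJ)/def2-SVP in the gas phase lies 1.6 kcal/mol over the calculated value and counts as a hit.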